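The same two molecules stand at the start of both paths. One is `O=C1CC[N+:7](=[CH2:4])[N-:1]1`, a five-membered ring that holds a carbonyl group, with the formal negative charge on N1, next to the carbonyl carbon, and the formal positive charge on N7, which carries the methylene carbon C4 through a double bond. The other is `COC(OC)[C:9]#[CH:6]`, a terminal alkyne: C9 bears the dimethoxymethyl group and C6 bears a hydrogen. C4 and N1 are the two ends of the three-atom unit that joins the alkyne, and the alkyne has two different carbons to offer them. Two pairings are possible, and these are the two paths.

On the path named substituted carbon at carbon, C9 goes to the carbon end: `O=C1CC[N+:7](=[CH2:4])[N-:1]1.COC(OC)[C:9]#[CH:6]>>COC(OC)[C:9]1=[CH:6][N:1]2C(=O)CC[N:7]2[CH2:4]1`. C4-C9 forms and N1-C6 forms, and the product is `COC(OC)[C:9]1=[CH:6][N:1]2C(=O)CC[N:7]2[CH2:4]1`. On the path named substituted carbon at nitrogen, C9 goes to the nitrogen end: `O=C1CC[N+:7](=[CH2:4])[N-:1]1.COC(OC)[C:9]#[CH:6]>>COC(OC)[C:9]1=[CH:6][CH2:4][N:7]2CCC(=O)[N:1]21`. Here C4-C6 forms and N1-C9 forms, and the product is `COC(OC)[C:9]1=[CH:6][CH2:4][N:7]2CCC(=O)[N:1]12`. Each product as drawn has two five-membered rings sharing the nitrogen-nitrogen bond. In each, C4-N7 drops to a single bond, and the former triple bond of the alkyne stands as a double bond in the new ring. The two products differ in where the carbon with the dimethoxymethyl group is bonded: to the methylene carbon or to the ring nitrogen beside the carbonyl group.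

What does each pairing look like at its transition state? How high is each barrier, and which of the two paths has the lower one? How even are the two new bonds in each, and what do the products come to in energy?

For the new bonds, the bond orders are of Wiberg's kind, in the IAO basis, at B3LYP-D3(BJ)/def2-SVP. Take the pairing of C9 with C4 and of C6 with N1. The optimised structure has C4-C9 at 2.20 Å and N1-C6 at 2.23 Å at the transition state of the substituted carbon at carbon path, and the two forming bonds have made 28% of their change in bond order on average. In the rival pairing of C6 with C4 and of C9 with N1, the calculation shows C4-C6 at 2.14 Å and N1-C9 at 2.35 Å at the transition state of the substituted carbon at nitrogen path, and the two forming bonds have made 28% of their change in bond order on average.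

The energies come next. The setting, unless another is named: electronic energy, ωB97M-V/def2-TZVP//B3LYP-D3(BJ)/def2-SVP, the gas phase, with a barrier measured from the separated molecules. The two paths share their starting molecules, and one comparison gives both barriers. In the calculation, from the substituted carbon at nitrogen path to the substituted carbon at carbon path the barrier in electronic energy above the separated molecules at ωB97M-V/def2-TZVP//B3LYP-D3(BJ)/def2-SVP in the gas phase goes up by 1.6 kcal/mol, from 5.2 kcal/mol to 6.8 kcal/mol. The substituted carbon at nitrogen path is favoured over the substituted carbon at carbon path, of the paths computed.

What sets the two transition states apart? As for their place along the paths, the transition state is early in both paths. And the evenness of the two new bonds? The synchronicity at the transition state of the substituted carbon at nitrogen path, 0.75, is smaller than that at the transition state of the substituted carbon at carbon path, 0.88. Now the products, each set against the two starting molecules. The reaction energy in electronic energy between the separate, relaxed molecules of the two sides at ωB97M-V/def2-TZVP//B3LYP-D3(BJ)/def2-SVP in the gas phase on the substituted carbon at nitrogen path, -60.6 kcal/mol, is higher than that on the substituted carbon at carbon path, -61.7 kcal/mol. One further pair of barriers stands beside the first. The barrier in electronic energy above the separated molecules at B3LYP-D3(BJ)/def2-SVP in the gas phase on the substituted carbon at nitrogen path, -0.2 kcal/mol, is lower than that on the substituted carbon at carbon path, 2.3 kcal/mol.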